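How high is the barrier in `C(c1ccccc1)OC[C@H]([C@@H]1CC(=NO1)Br)[NH2+:6][C@:4]([O-:7])(Oc1ccccc1)C.c1ccc[c:11](=[O:10])[nH:9]1>>O([C@:4]([NH:6][C@H](COCc1ccccc1)[C@H]1ON=C(Br)C1)([OH:7])C)c1ccccc1.[OH:10][c:11]1cccc[n:9]1`, and where do H6 and H9 stand at the transition state?

Good question, and we can take it slowly. The forecaster pictured a shuttle on seeing these structures: the pyridone would hand H9 to O7 and would take H6 from N6.

In kind, the step is a proton relay via 2-pyridone which converts a zwitterionic tetrahedral adduct into the neutral form.

Let us read the drawing together before any number comes in. In the substrate, C4 carries a methyl group, a phenoxy group, O7 with a negative formal charge and N6 with a positive formal charge. H6 is one of the two hydrogens on N6. In the pyridone, H9 is bonded to the ring atom N9, and O10 is doubly bonded to C11. Two bonds form, O7-H9 and H6-O10, and two break, N6-H6 and N9-H9.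

Now the forecaster's reasoning, one link at a time. The forecaster reasoned that the separated charges would be poorly stabilised, so neutralising them should release a great deal of energy. It reasoned that the bare alkoxide at O7 would be a very strong base and would pull H9 from N9 easily. The forecaster argued that the ammonium at N6 would be a strong acid as well. Both transfers were expected to run downhill within a preorganised cyclic arrangement. The forecaster expected the barrier to arise mainly from reorganising that arrangement and from the cost of the pyridone losing its preferred tautomer. For the transition state, the forecaster expected H6 to be only partly moved. It reasoned that N6-H6 would be stretched beyond its normal length, and that H6-O10 would remain the longer of the two, with the proton nearer N6.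

Now we can turn to the calculation, in which numbers mean gas-phase electronic energy, counted from the starting minimum, unless said otherwise; in that minimum the molecules lie together as one complex. The source of energies and coordinates is a neural network potential named OrbMol v2.

The step as a whole carries a reaction energy of -4.8 kcal/mol from the first minimum to the last, the products staying together as one complex. For the climb itself there is a barrier that comes to 4.1 kcal/mol. The blind guess of 3.0 kcal/mol for the barrier ended up 1.1 kcal/mol too low. The barrier is that of one initial conformer.

Next come the two hydrogens, and we can take H9 to begin with. The reactants have an N9-H9 distance of 1.05 Å at the path's reactant end. The transition state shows N9-H9 of length 1.34 Å at the saddle and O7-H9 at 1.16 Å in the transition state. The product has O7-H9 measuring 0.99 Å at the path's product end.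

One more thing is needed before we talk about bonds in between. Bond orders are of Wiberg's kind, from GFN2-xTB. Around H9 the saddle point carries an N9-H9 bond order of 0.37 at the saddle point and an O7-H9 bond order of 0.50. The heavy atoms of that structure show a C4-O7 bond order of 1.16, an N6-C4 bond order of 0.81 and an O10-C11 bond order of 1.37. Around H6 the same structure has an N6-H6 bond order of 0.69 and an H6-O10 bond order of 0.20.

Now for the lengths around H6, which is where your second question comes to rest. The reactants have N6-H6 of length 1.04 Å at the path's reactant end. The computed saddle point shows N6-H6 measuring 1.11 Å at the transition state. The guess of 1.19 Å for N6-H6 proved 0.08 Å too long.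

On the pyridone side, the computed structure has H6-O10 of length 1.48 Å at the saddle point. The forecast of 1.35 Å for H6-O10 came out 0.13 Å too short. The potential approximates ωB97M-V with def2-TZVPD. The energy of the saddle point was lowered by three tenths of a kcal/mol, a shift fitted to DFT on similar steps.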